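`c1cccc(S[C:9](=[S:1])[N:2]2[CH2:5][CH2:7][CH:6]([CH2:3][CH2:8]2)[O:4]c2ncnc3c2CCN3c2c(cc(cc2)S(=O)(C)=O)F)c1`

You asked how this ring moves and what the move costs. Start at the methylsulfonyl group on the benzene ring and walk across that ring, past the fluorine, to the nitrogen of the fused ring system. The pyrimidine half of that system carries the ether oxygen O4, and O4 leads to C6. From C6 the chain C7-C5-N2-C8-C3-C6 runs around the ring, and the bond between C6 and C7 completes it. On N2 sits C9, which holds S1 by a double bond and also carries a phenylthio group. The motion is a piperidine ring passing out of its chair.

A forecaster worked from the drawing alone. The forecaster saw a dithiocarbamate on N2, reasoned that the nitrogen lone pair delocalised strongly into the carbon-sulfur double bond, and took N2 to be close to planar, which lessened the torsional stiffness and eclipsing cost and shaved the familiar cyclohexane-like figure. The planar unit also seemed to push S1 and the sulfur substituent against the equatorial hydrogens on C5 and C8, a strain that the twisted ring could ease a little in favour of the end form. O4 was judged far from N2 and able to stay roughly pseudo-equatorial, with only a small loss from gauche contacts around C6 and some eclipsing of the carbon-oxygen bond at the transition state. The sulfonyl aryl end seemed too remote to matter. The barrier was placed at a half-chair-like transition state with four ring atoms approaching coplanarity, and the twist-boat was set above the chair.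

Now turn to the calculation. Structures and energies are those of OrbMol v2, which is a neural network potential. O4 on C6 is equatorial in the starting chair. A chair stands at the start and a twist-boat at the end. At the top the total pucker of the ring comes to 0.62 Å; it is 0.59 Å in the chair and 0.79 Å in the twist-boat. In the chair the total of the bond angles around N2 is about 360°, at the top 360°, in the twist-boat about 360°. The departure from flat about N2-C9 is about 5° at the top.

The zero is the starting form, with gas-phase electronic energy, except where stated. The path takes a climb of 5.3 kcal/mol in electronic energy to the saddle point, and it also carries a barrier of 5.4 kcal/mol in free energy at 298 K, low modes treated after Grimme. The barrier is that of a single initial conformer. For the barrier in electronic energy the guess was 10.0 kcal/mol, 4.7 kcal/mol too high. The step ends 2.7 kcal/mol above its start in electronic energy. The guess for the end minus the start in electronic energy, 5.0 kcal/mol, lay 2.3 kcal/mol too high. In free energy at 298 K, the end minus the start is 2.4 kcal/mol. The potential stands in for ωB97M-V/def2-TZVPD. The same saddle point sits 2.6 kcal/mol in electronic energy for the reverse step. The step ends short of the opposite chair, which was left out.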